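`C[CH2:4][CH:7]=O.O=C[CH2:9]O`

H9-C4 and C7-C9 have to be made, C9-H9 and C7-C4 have to be broken, and the reaction as drawn is `C[CH2:4][CH:7]=O.O=C[CH2:9]O>>O=C[CH:9](O)[CH:7]=O.C[CH3:4]`. A carbon-carbon bond forms, a carbon-hydrogen bond forms, a carbon-carbon bond breaks and a carbon-hydrogen bond breaks: this step and the other members of its class, steps that start from two molecules, taken from a public data set and computed anew, share this pattern of bonds. Of a structure only the changing bonds, and which of them have an atom in common, decide on membership; 10 non-hydrogen atoms is the largest member's size. One molecule, `C[CH2:4][CH:7]=O`, is propanal, a chain of three carbons: C7 is the aldehyde carbon, bearing the oxygen and one hydrogen, and C4 is the methylene carbon bonded to it, which also bears the methyl group. The other, `O=C[CH2:9]O`, is glycolaldehyde, a chain of two carbons: C9 is its methylene carbon, which bears a hydroxyl group, an aldehyde group, H9 and one other hydrogen. Read from the labels, C7 with its oxygen and hydrogen parts from C4 and goes over to C9, and H9 parts from C9 and goes over to C4. The reacting atoms C4, C7, C9 and H9 form a ring of four atoms at the saddle point. The new bond between C7 and C9 gives hydroxypropanedial, `O=C[CH:9](O)[CH:7]=O`, in which C9 bears the hydroxyl group, two aldehyde groups and one hydrogen. The new bond between H9 and C4 gives ethane, `C[CH3:4]`, in which C4 bears the methyl group and three hydrogens, the former H9 among them. Geometries from B3LYP-D3(BJ)/def2-SVP; on them electronic energies in the gas phase, barriers from the separated molecules. 77.2 kcal/mol at B3LYP/def2-SVP, 71.7 kcal/mol at B3LYP-D3(BJ)/def2-SVP: this step's barrier moves by -5.5 kcal/mol between the two. Over 86 steps of the class, computed alike, that change has a median of -5.7 kcal/mol; its middle eight tenths run from -6.9 kcal/mol to -4.4 kcal/mol: this step lies inside that span. For a next step computed alike expect the barrier at B3LYP-D3(BJ)/def2-SVP within 1.3 kcal/mol of its barrier at B3LYP/def2-SVP plus the class's median: eight of ten or more of the counted steps lay inside. For this step the sum of 77.2 kcal/mol and the median is 71.5 kcal/mol; the barrier at B3LYP-D3(BJ)/def2-SVP is 71.7 kcal/mol, 0.2 kcal/mol away, within the allowance; without the median the distance is 5.5 kcal/mol. This step is itself among the 86 steps counted.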